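`Cc1[c:1]([NH:4][C:5](=[O:3])[c:6]2cc(-c3cccc(c3)CO)cc[c:2]2C)c(c(C(=O)O)cc1)C`

The moving part is the C5-N4 bond, which joins the carbonyl carbon C5, double-bonded to O3, to N4, and N4 also holds H4 and the ring carbon C1. The molecule:

`Cc1[c:1]([NH:4][C:5](=[O:3])[c:6]2cc(-c3cccc(c3)CO)cc[c:2]2C)c(c(C(=O)O)cc1)C`

The ring at C1 carries a methyl group on each neighbouring carbon and a carboxylic acid further round, while the ring at C6 carries a methyl group on C2 and a hydroxymethylphenyl group. What happens here is a rotation around the bond from carbon to nitrogen in an N-aryl amide. The side of O3 is held by C1 at the start and by H4 at the end. A neural network potential named OrbMol v2 yielded the structures and energies.

The forecaster read the start as the usual trans secondary amide and the end as the cis form with the two rings side by side. The ring on nitrogen, with its two ortho methyl groups, already sat nearly perpendicular to the amide plane, so it competed little for the nitrogen lone pair and left the amide resonance nearly intact. The acyl ring, twisted by its ortho methyl group at C2, gave the carbonyl only modest conjugation, so the forecaster saw a ground state not much weakened and a barrier near that of an ordinary secondary amide in the gas phase, perhaps slightly lower thanks to crowding relief and the electron-accepting aryl groups. The cis form lost the favourable dipole arrangement and pushed the rings together, yet the forecaster reckoned that two twisted rings could stack face to face and win back part of the cost through dispersion, leaving the end somewhat above the start. At the transition state the nitrogen lone pair was taken to be out of conjugation with the carbonyl, so C5-N4 was pictured losing its partial double-bond character and stretching toward a single bond to a pyramidal nitrogen.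

Now the calculation, bond lengths first. C5-N4 moves from 1.37 Å through 1.46 Å at the saddle point to 1.37 Å. The forecast of 1.44 Å for the axis at the saddle point was 0.02 Å too short. At the saddle point C5-O3 stands at 1.21 Å; it is 1.22 Å at the start and 1.22 Å at the end. C5-C6 runs from 1.50 Å at the start to 1.49 Å at the saddle point and to 1.50 Å at the end. The total of the bond angles around N4 goes from 358° at the start to about 325° in the transition structure and to 359° at the end. Torsions next. The torsion O3-C5-N4-H4 is about 165° at the start, 53° in the transition structure and about -10° at the end. The torsion O3-C5-N4-C1 passes from about 0° through -66° at the saddle to about -175°. At the saddle point C1 and H4 straddle the carbonyl plane and lean toward O3. C6-C5 turns as well on the way; at the start the tilt about C6-C5, counted from flat, is about 40°, at the saddle point about 25°, at the end about 55°. The potential was trained to match ωB97M-V with def2-TZVPD. Energies come last, read along the same path. Values are gas-phase electronic energy, measured from the starting form. The path crosses a 15.2 kcal/mol barrier. The path was followed from one initial conformer. For the barrier the guess was 18.0 kcal/mol, 2.8 kcal/mol too high. The second minimum sits 2.5 kcal/mol above the first. The guess for the end minus the start, 3.0 kcal/mol, was 0.5 kcal/mol too high. The same saddle point gives a return barrier of 12.7 kcal/mol. Just one of the two ways over the top was calculated.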